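The bonds to make in `O=[C:5]=[CH:3]F.FC(F)[CH:2]=[O:8]>>O=[C:5]1[C@H:3](F)[C@@H:2](C(F)F)[O:8]1` are C3-C2 and C5-O8, while C3-C5 drops to a single bond and C2-O8 drops to a single bond. As drawn, from left to right, this step is a [2+2] cycloaddition of a ketene with a carbonyl compound to a beta-lactone.

Start with the left-hand molecule, fluoroketene, `O=[C:5]=[CH:3]F`. Its backbone is a chain of three atoms: an unlabelled oxygen, then C5, then C3. C5 is the middle atom and carries two double bonds, one to that oxygen and one to C3, and it bears no hydrogen. C3 is the end carbon of the chain and bears one fluorine and one hydrogen. The other molecule is difluoroacetaldehyde, `FC(F)[CH:2]=[O:8]`. Its carbonyl carbon is C2, double-bonded to O8, and C2 bears one hydrogen and a difluoromethyl group. That group carries its two fluorines on its own carbon, and as drawn none of its bonds change.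

Each molecule brings one reacting double bond: C3-C5 from the ketene, C2-O8 from the aldehyde. The pairing is carbon to carbon and carbon to oxygen, with C3 joining C2 and C5 joining O8. The second double bond of the ketene, from C5 to its unlabelled oxygen, stays as drawn. No atom leaves, and both molecules end up in one.

New in `O=[C:5]1[C@H:3](F)[C@@H:2](C(F)F)[O:8]1` is a four-membered ring of C5, C3, C2 and O8. C5 is now the carbonyl carbon of that ring, and O8 is the ring oxygen. The fluorine on C3 and the difluoromethyl group on C2 stand on neighbouring ring carbons, and both of these carbons are drawn as stereocentres.

Barriers from the separated molecules, in electronic energy, in the gas phase, on geometries optimised at B3LYP-D3(BJ)/def2-SVP. This step's barrier is 11.5 kcal/mol at B3LYP/def2-SVP and 7.1 kcal/mol at B3LYP-D3(BJ)/def2-SVP: it moves by -4.4 kcal/mol. That move has a median of -5.8 kcal/mol in its class (357 steps computed alike) and runs from -7.6 kcal/mol to -4.4 kcal/mol in eight of ten: this step lies at the upper edge of that span. A next step of this class computed alike: its barrier at B3LYP/def2-SVP plus the class's median, give or take 1.8 kcal/mol, is what to expect at B3LYP-D3(BJ)/def2-SVP: it held in eight of ten or more of these steps. On this step itself 11.5 kcal/mol with the median added gives 5.7 kcal/mol, 1.4 kcal/mol from the 7.1 kcal/mol at B3LYP-D3(BJ)/def2-SVP: within that allowance.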